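`C[CH:3]([O:2]N)[CH2:9][NH2:6]`

A methyl group and the oxygen O2 sit on C3, and the primary amino nitrogen N6 sits on the neighbouring methylene carbon C9, in the step `C[CH:3]([O:2]N)[CH2:9][NH2:6]>>C[CH:3]([NH2:6])[CH2:9][O:2]N`. In this step a carbon-nitrogen bond forms, a carbon-oxygen bond forms, a carbon-nitrogen bond breaks and a carbon-oxygen bond breaks; the steps of its class, steps that start from one molecule, taken from two public data sets and computed anew, all share this pattern of bonds between the same elements. The class takes in which changing bonds share an atom and leaves out all else in a structure; in size the members go up to 10 non-hydrogen atoms. The reactant is an open chain of three carbons, neutral as drawn. C3, the middle carbon of that chain, is a secondary carbon: it bears one hydrogen, the methyl group, the methylene carbon C9 and O2. O2 carries no hydrogen. Its second neighbour is a terminal amino nitrogen, and the group as a whole is an aminooxy group attached to the chain through oxygen. C9 bears two hydrogens besides C3 and N6, and N6 bears two hydrogens. Two bonds break: C3-O2 breaks at the secondary carbon and C9-N6 breaks at the methylene carbon. At the saddle point C3, O2, C9 and N6 make up a ring of four atoms. The product is an isomer of the reactant, also an open chain, with two new bonds. C3-N6 forms, giving the secondary carbon a primary amino group, and C9-O2 forms, giving the methylene carbon the aminooxy group. Gas phase, electronic energies, barriers from the minimum at the reactant end of the path; the geometries come from B3LYP-D3(BJ)/def2-SVP. 85.4 kcal/mol at M06-2X/def2-TZVP, 84.1 kcal/mol at ωB97M-V/def2-TZVP: this step's barrier moves by -1.3 kcal/mol between the two. That move has a median of -2.1 kcal/mol in its class (107 steps computed alike) and runs from -3.6 kcal/mol to -0.8 kcal/mol in eight of ten: this step lies inside that span. For a next step of this class computed alike, add the class's median to its barrier at M06-2X/def2-TZVP and allow 1.5 kcal/mol either way for the barrier at ωB97M-V/def2-TZVP: of the steps counted, eight of ten or more bear that out. Taken as it is, this step's barrier at M06-2X/def2-TZVP misses the one at ωB97M-V/def2-TZVP by 1.3 kcal/mol; with the median added it reads 83.3 kcal/mol and misses by 0.8 kcal/mol: within the allowance. The 107 steps counted include this step.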